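Notes on this one, starting with what hangs on the reacting atoms of the open chain `C[Si](C)(C)C/[C:8]([CH:3]=[CH2:2])=[CH:9]/[CH:5]=[C:1]=O`, which ends up as `C[Si](C)(C)C[C:8]1=[CH:3][CH2:2][C:1](=O)[CH:5]=[CH:9]1`. C1 is the ketene carbon: a double bond to oxygen, a double bond to C5, no other substituent. C5 and C9 each carry one hydrogen. C8 holds the trimethylsilylmethyl group: a methylene links C8 to a silicon with three methyl groups on it. C8 also holds the vinyl arm, with one hydrogen on C3 and C2 as the methylene end. The silyl group stands on C8 and nowhere else in the chain.

The step drawn here, read from left to right, is a six-electron ring closure of a dienylketene to a cyclohexa-2,4-dienone.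

Now the bookkeeping, atom by atom. Reading along the chain from the ketene end gives C1, C5, C9, C8, C3, C2. Double bonds are drawn at C1-C5, C9-C8 and C3-C2, and single bonds at C5-C9 and C8-C3. The two ends of that run are C1 and C2. C1-C2 forms, the one new bond of the step, joining the ketene carbon to the methylene end. Nothing is marked as breaking. The other five bonds of the run change order. C1-C5 drops to a single bond, C9-C8 drops to a single bond, and C3-C2 drops to a single bond. C5-C9 rises to a double bond, and C8-C3 rises to a double bond.

The product is a ketone with a ring of six carbons. Going round it: C1 carries the oxygen, C2 is now a ring methylene with its two hydrogens, C3 keeps its one hydrogen, C8 keeps the trimethylsilylmethyl group, and C9 and C5 keep one hydrogen each. The oxygen is double-bonded to C1 on each side of the arrow, and every hydrogen stays on the carbon it started on. One molecule goes in, one comes out, and the atoms are the same on each side.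

A bond's progress is the share made of its change in Wiberg bond order from end to end of the path; the energies, electronic, in the gas phase, at B3LYP-D3(BJ)/def2-SVP, count from the minimum at the reactant end of the path. This step's barrier is 6.8 kcal/mol and its reaction energy -30.9 kcal/mol. At the saddle point C1-C2 measures 2.21 Å (bond order 0.28). The forming bond has come 27% of its way at the saddle point; the 94 steps of its class computed alike show a median of 28%, eight of ten between 25% and 29%: this step lies inside that span. Cut in two at their median reaction energy, -28.2 kcal/mol, these steps part so: the more downhill half has its saddle points at a median of 27%, the other half at 28%: in this class the two halves do not part clearly; this step is of the more downhill half. Beside two other classes computed alike, from the most downhill on, each with its median reaction energy and the median of how far the bonds have come at its saddle points: 410 steps of the kind a 1,3-dipolar cycloaddition of a nitrile sulfide to an alkene: -33.6 kcal/mol, 27%; this step's own class, 94 steps: -28.2 kcal/mol, 28%; 54 steps of the kind an ester pyrolysis (syn elimination of an acid from a carboxylic or carbonic ester): +9.6 kcal/mol, 53%. At the more reliable ωB97M-V/def2-TZVP the median reaction energy for the 1,3-dipolar cycloaddition of a nitrile sulfide to an alkene would be about -44 kcal/mol in place of -33.6 kcal/mol.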